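`Br[C:6]#[N+:5][O-:1].CC[C:8](C)=[S:7]>>CC[C@:8]1(C)[O:1][N:5]=[C:6](Br)[S:7]1`

`Br[C:6]#[N+:5][O-:1].C[C:8](C)=[S:7]>>C[C:8]1(C)[O:1][N:5]=[C:6](Br)[S:7]1`

The pair shown is made of two reactions of a single class: from left to right as drawn, a 1,3-dipolar cycloaddition of a nitrile oxide to a thiocarbonyl group each time.

Same in both: the left-hand side is two separate molecules, the nitrile oxide with bromine on C6 and the chain C6, N5, O1, and a thiocarbonyl partner with S7 double-bonded to C8. The right-hand side is one molecule, a five-membered ring of O1, N5, C6, S7 and C8. The right-hand side has two bonds that the left-hand side lacks: C6-S7 and O1-C8. C6-N5, triple on the left, is a double bond on the right, and S7-C8 drops to a single bond. The formal charges on N5 and O1 are gone. The changed group: the ethyl member carries an ethyl group on C8 where the methyl member carries a second methyl group. On each side that group sits directly on C8, an atom whose bonds change: the thiocarbonyl carbon on the left, the ring carbon between O1 and S7 on the right.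

Structures are not part of the comparison: reactants and products are the gas-phase ones in both media; the four reaction energies are electronic energies, computed at B3LYP-D3(BJ)/def2-SVP; one definition serves both members: right-hand side less left-hand side, taken between the separate, relaxed molecules of the two sides; two reaction energies within 1.0 kcal/mol of each other are too close to call; otherwise the more negative one is named as the lower.

In the gas phase the reaction energy of the ethyl member is -47.8 kcal/mol and that of the methyl member -46.4 kcal/mol; the two differ by 1.4 kcal/mol, with the ethyl member the lower.

The reaction energies in a conductor-like polarizable continuum model of toluene are -46.7 kcal/mol (the ethyl member) and -45.4 kcal/mol (the methyl member); the ethyl member's reaction energy is the lower of the two, by 1.3 kcal/mol.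

The methyl member's reaction energy less the ethyl member's equals the energy of an exchange on paper, in which the methyl member's reaction runs forwards and the ethyl member's backwards.

The step from the gas phase to the conductor-like model of toluene changes the reaction energy of the ethyl member by +1.1 kcal/mol and that of the methyl member by +1.0 kcal/mol; that takes the difference from +1.4 kcal/mol to +1.3 kcal/mol: a change of 0.1 kcal/mol.

The count for this class covers 83 pairs built from 59 reactions: by size, reaction energies shift by 1.0 kcal/mol in the median and differences change by 0.1 kcal/mol; eight in ten differences change by no more than 0.5 kcal/mol; a lower member can be named in the gas phase in 55 pairs: in the conductor-like model of toluene the same member is lower in 53, the other in none, and the call is too close in 2; that count includes this pair.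

For a pair of the class that was not counted, no correction is applied: the difference in the gas phase is taken over in the conductor-like model of toluene, and eight times out of ten that misses by 0.5 kcal/mol or less; the lower member stays the lower in 53 of 55 pairs that can be ranked; single reaction energies are shifted at least twice as much, 1.0 kcal/mol against 0.1 kcal/mol in the median; the 0.5 kcal/mol reflects how the differences scatter, not how accurate the continuum model is.

Carried over unchanged, this pair's difference would be off by 0.1 kcal/mol, within the 0.5 kcal/mol allowed; and the ethyl member keeps the lower reaction energy from the gas phase to the conductor-like model of toluene.

How often such an estimate holds was counted on some computed cases of the class; for further cases it may hold less often.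

The gas-phase reaction energies are better taken from ωB97M-V/def2-TZVP, which on the same geometries gives -55.3 kcal/mol for the ethyl member and -54.4 kcal/mol for the methyl member.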